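`CO[B:2](OC)[CH2:8][C:9](c1ccccc1Cl)=[O:5]`

The bonds at issue are B2-O5, which forms, and B2-C8, which breaks, in `CO[B:2](OC)[CH2:8][C:9](c1ccccc1Cl)=[O:5]>>CO[B:2](OC)[O:5][C:9](c1ccccc1Cl)=[CH2:8]`. The step drawn here, read from left to right, is a 1,3-shift of boron from carbon to oxygen in an alpha-boryl ketone.

What is the molecule on the left? It is `CO[B:2]([CH2:8][C:9](=[O:5])c1ccccc1Cl)OC`, a ketone. Its carbonyl carbon, C9, is double-bonded to O5 and carries an aryl ring on one side and the methylene carbon C8 on the other. That ring is a benzene ring with a chlorine atom on the carbon next to the one joined to C9. C8 carries two hydrogens and the boron atom B2. Beside C8, the partners of B2 are two methoxy oxygens. Read along the chain, the reacting atoms run B2, C8, C9, O5, with B2 and O5 at its two ends.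

What is the molecule on the right? It is `[CH2:8]=[C:9]([O:5][B:2](OC)OC)c1ccccc1Cl`, a borate ester: B2 is bonded to three oxygen atoms and to no carbon. Two of these oxygens belong to the methoxy groups, and the third is O5. O5 links B2 to C9, a vinylic carbon that carries the chlorinated ring. C8 is the methylene end of a terminal alkene, and the chain now reads B2, O5, C9, C8.

What becomes of the bonds inside the chain? C9-O5 drops to a single bond, and C8-C9 rises to a double bond. The carbonyl group of the ketone is gone.

How do the two sides relate as molecules? They are isomers, with no formal charge on either.

A reaction energy is the difference between the reactant and the product, each at its lowest located minimum; both levels are run on one set of geometries, from B3LYP-D3(BJ)/def2-SVP; the energies are electronic, in the gas phase.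

The reaction energy of this step is -16.4 kcal/mol at M06-2X/def2-TZVP, -12.6 kcal/mol at ωB97M-V/def2-TZVP; the shift is +3.8 kcal/mol.

Among the 68 steps counted for this class, the median shift is +2.8 kcal/mol and eight of ten fall between +2.5 kcal/mol and +3.6 kcal/mol; this step is among those counted and lies over that span.

As to a further step of the class, the estimate of the reaction energy at ωB97M-V/def2-TZVP is the value at M06-2X/def2-TZVP plus 2.8 kcal/mol, give or take 0.8 kcal/mol (how far that span reaches from its median); it is the shift's spread that the margin measures: how near either level comes to the true value is another matter.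

Applied to this step, the rule turns -16.4 kcal/mol into -13.6 kcal/mol (plus 2.8 kcal/mol); at ωB97M-V/def2-TZVP the calculation gives -12.6 kcal/mol, 1.0 kcal/mol away, outside the margin.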